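`CC(=O)[N-:7][N+:3](C)=[CH2:6].C[C:5](C)=[CH2:2]`

An acetyl group sits on N7 in `CC(=O)[N-:7][N+:3](C)=[CH2:6]`, and N7 bears the formal negative charge. Next to it stands N3, with a methyl group and the formal positive charge, and N3 is double-bonded to the bare methylene C6. The alkene `C[C:5](C)=[CH2:2]` has two unlike ends: C5 carries two methyl groups and C2 carries only hydrogens.

Which end of the alkene meets which end of the acetylated molecule? N7 and C6 are the two atoms that take up new bonds, and the alkene can meet them in two ways. On the substituted carbon at carbon path, C6-C5 forms and N7-C2 forms: `CC(=O)[N-:7][N+:3](C)=[CH2:6].C[C:5](C)=[CH2:2]>>CC(=O)[N:7]1[N:3](C)[CH2:6][C:5](C)(C)[CH2:2]1`. On the substituted carbon at nitrogen path, C6-C2 forms and N7-C5 forms: `CC(=O)[N-:7][N+:3](C)=[CH2:6].C[C:5](C)=[CH2:2]>>CC(=O)[N:7]1[N:3](C)[CH2:6][CH2:2][C:5]1(C)C`. On each path C6-N3 drops to a single bond and C5-C2 drops to a single bond. Each product is a five-membered ring, `CC(=O)N1CC(C)(C)CN1C` on one path and `CC(=O)N1N(C)CCC1(C)C` on the other.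

What could be foreseen from the drawings alone? The forecaster reasoned that the acetyl group would pull density from N7 and leave C6 as the electrophilic site. It reasoned that the two methyl groups would push density toward C2, which would then be the nucleophilic end of the alkene. The forecaster expected that C2 would pair with C6, and that positive character would settle on C5, stabilized by its two methyl groups. The forecaster argued that the other pairing would put that positive character on C2, with nothing to stabilize it. The forecaster expected that the substituted carbon at nitrogen path would have the lower barrier, and it guessed a size for the gap.

What follows is electronic energy at ωB97M-V/def2-TZVP on geometries from B3LYP-D3(BJ)/def2-SVP in the gas phase wherever nothing else is named, with each barrier counted from the separated molecules. On the direction of the fork, the blind forecast that the substituted carbon at nitrogen path would have the lower barrier holds: the barrier in electronic energy above the separated molecules at ωB97M-V/def2-TZVP//B3LYP-D3(BJ)/def2-SVP in the gas phase on the substituted carbon at nitrogen path, 13.2 kcal/mol, is lower than that on the substituted carbon at carbon path, 16.0 kcal/mol. The blind forecast of 3.0 kcal/mol for the gap by which the substituted carbon at nitrogen path would lie below the other, both barriers taken in electronic energy above the separated molecules at ωB97M-V/def2-TZVP//B3LYP-D3(BJ)/def2-SVP in the gas phase, came out 0.2 kcal/mol too large, which counts as a hit.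

How do the two paths stand in the calculation? There, the barrier in electronic energy above the separated molecules at ωB97M-V/def2-TZVP//B3LYP-D3(BJ)/def2-SVP in the gas phase of the substituted carbon at nitrogen path lies 2.8 kcal/mol below that of the substituted carbon at carbon path. The substituted carbon at nitrogen path is favoured over the substituted carbon at carbon path, of the paths computed.

Next come the transition states themselves, and the charges are IAO charges and the bond orders are of Wiberg's kind, in the IAO basis, at B3LYP-D3(BJ)/def2-SVP. How far have the forming bonds come at each of them? The mean share of their change in bond order that the two forming bonds have made at the transition state of the substituted carbon at carbon path, 33%, and that at the transition state of the substituted carbon at nitrogen path, 31%, are about the same. As for the place on the path, the transition state is early in both paths.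

Do the two forming bonds of a path keep pace with each other? The synchronicity at the transition state of the substituted carbon at carbon path, 0.92, is larger than that at the transition state of the substituted carbon at nitrogen path, 0.74.

The charges on the reacting atoms come next. For the methylene end of the acetylated molecule, the charge on C6 at the transition state of the substituted carbon at nitrogen path, -0.13 e, is more positive than that at the transition state of the substituted carbon at carbon path, -0.16 e. The alkene atoms on one path carry -0.01 e on C5 at the transition state of the substituted carbon at carbon path and -0.24 e on C2. On the other path they carry -0.33 e on C2 at the transition state of the substituted carbon at nitrogen path and 0.10 e on C5.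

What of the two products? The reaction energy in electronic energy between the separate, relaxed molecules of the two sides at ωB97M-V/def2-TZVP//B3LYP-D3(BJ)/def2-SVP in the gas phase on the substituted carbon at carbon path, -44.0 kcal/mol, is higher than that on the substituted carbon at nitrogen path, -48.4 kcal/mol.

One further pair of barriers remains to be set down. The barrier in electronic energy above the separated molecules at B3LYP-D3(BJ)/def2-SVP in the gas phase on the substituted carbon at nitrogen path, 7.1 kcal/mol, is lower than that on the substituted carbon at carbon path, 10.1 kcal/mol.

The acetyl-bearing nitrogen is the last atom to look at. Concerning N7, the charge on N7 at the transition state of the substituted carbon at nitrogen path, -0.36 e, is more negative than that at the transition state of the substituted carbon at carbon path, -0.30 e. Does the charge on N7 go along with the barrier here?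

In this pair the lower barrier in electronic energy above the separated molecules at ωB97M-V/def2-TZVP//B3LYP-D3(BJ)/def2-SVP in the gas phase goes with the more negative charge on N7 at the transition state.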